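`Br[c:4]1o[cH:1][cH:5][cH:7]1.N/C(=[O+]\[B-](F)(F)F)[CH:9]=[CH2:6]`

Let us draw the ring in which the bonds change: C4, C9, C6, C1, C5 and C7, six atoms at the saddle point, which the optimisation finds in an exo arrangement with the amide partner s-cis and the boron anti. The bromofuran is `Br[c:4]1o[cH:1][cH:5][cH:7]1`, and the acrylamide that carries the trifluoroborane group on its oxygen is `N/C(=[O+]\[B-](F)(F)F)[CH:9]=[CH2:6]`. C4 bears the bromine, and C1 is the other carbon next to the ring oxygen. C9 is the alkene carbon attached to the amide carbon, and C6 is the methylene end.

Reading the drawings, two bonds form: C4-C9 forms and C1-C6 forms. C4-C7 drops to a single bond, C5-C1 drops to a single bond, and C9-C6 drops to a single bond. C7-C5 rises to a double bond. What we get is the oxygen-bridged bicycle `N/C(=[O+]\[B-](F)(F)F)[C@H:9]1[C@@:4]2(Br)O[C@H:1]([CH:5]=[CH:7]2)[CH2:6]1`, with the bromine at the bridgehead C4.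

Now, how high is the saddle point, and how does the answer depend on the level we ask? A word on conventions before any energy: what follows is electronic energy at B3LYP-D3(BJ)/def2-SVP in the gas phase wherever nothing else is named, with each barrier counted from the separated molecules. All structures come from that level, and the other levels are single points on those geometries.

At the geometry's own level we have a barrier in electronic energy above the separated molecules at B3LYP-D3(BJ)/def2-SVP in the gas phase that comes to 9.9 kcal/mol. The product side comes out with a -15.2 kcal/mol reaction energy in electronic energy between the separate, relaxed molecules of the two sides at B3LYP-D3(BJ)/def2-SVP in the gas phase.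

What happens with the same name minus the dispersion term? We find a barrier in electronic energy above the separated molecules at B3LYP/def2-SVP//B3LYP-D3(BJ)/def2-SVP in the gas phase that comes to 20.3 kcal/mol, and in electronic energy in the gas phase, the change from B3LYP-D3(BJ)/def2-SVP to B3LYP/def2-SVP//B3LYP-D3(BJ)/def2-SVP raises the barrier, counted from the separated molecules, by 10.4 kcal/mol.

Next we keep the dispersion term and change the basis set. On the same geometries we obtain a barrier in electronic energy above the separated molecules at B3LYP-D3(BJ)/6-31G(d)//B3LYP-D3(BJ)/def2-SVP in the gas phase that comes to 9.4 kcal/mol, and in electronic energy in the gas phase, the change from B3LYP-D3(BJ)/def2-SVP to B3LYP-D3(BJ)/6-31G(d)//B3LYP-D3(BJ)/def2-SVP moves the barrier, counted from the separated molecules, by 0.5 kcal/mol, which counts as about the same.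

On that second basis set we can ask another level, which returns a barrier in electronic energy above the separated molecules at M06-2X/6-31G(d)//B3LYP-D3(BJ)/def2-SVP in the gas phase that comes to 12.3 kcal/mol. Against our starting level, in electronic energy in the gas phase, the change from B3LYP-D3(BJ)/def2-SVP to M06-2X/6-31G(d)//B3LYP-D3(BJ)/def2-SVP raises the barrier, counted from the separated molecules, by 2.3 kcal/mol.

Two levels with the triple-zeta basis set remain. For one of them, in electronic energy in the gas phase, the change from B3LYP-D3(BJ)/def2-SVP to ωB97M-V/def2-TZVP//B3LYP-D3(BJ)/def2-SVP raises the barrier, counted from the separated molecules, by 5.2 kcal/mol. For the other, in electronic energy in the gas phase, the change from B3LYP-D3(BJ)/def2-SVP to ωB97X-D/def2-TZVP//B3LYP-D3(BJ)/def2-SVP raises the barrier, counted from the separated molecules, by 6.8 kcal/mol.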